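How high is the barrier of this step, and how far does the number differ from one level of theory to another?

Begin with the ring of atoms in which the bonds change, and read it from the reaction as drawn: `[CH2:1]=[CH:8][CH:4]=[CH2:3].c1cncc(C[CH:2]=[O:6])c1>>c1cncc(C[C@H:2]2[CH2:1][CH:8]=[CH:4][CH2:3][O:6]2)c1`. At the saddle point the reacting atoms C1, C8, C4, C3, O6 and C2 form a ring of six atoms, and the shape is exo. The step drawn here, read from left to right, is a hetero-Diels-Alder reaction of a diene with a heterodienophile.

Now take the structures one at a time. The diene `[CH2:1]=[CH:8][CH:4]=[CH2:3]` runs from C1 through C8 and C4 to C3, and the heterodienophile `[O:6]=[CH:2]Cc1cccnc1` brings the carbon-oxygen double bond C2-O6. Two bonds form, C1-C2 and C3-O6, and they close the new ring of the product `[CH:4]1=[CH:8][CH2:1][C@H:2](Cc2cccnc2)[O:6][CH2:3]1`. C2-O6 drops to a single bond, and so do C1-C8 and C4-C3, while C8-C4 rises to a double bond.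

The saddle point and the minima on both sides were optimised at B3LYP-D3(BJ)/def2-SVP, and each other level in this answer is a single point on those geometries. Two questions are open. What barrier does each level give for this step? And in which direction, and by how much, does each single point stand apart from the level of the geometry?

What follows is electronic energy at B3LYP-D3(BJ)/def2-SVP in the gas phase, with each barrier counted from the separated molecules, wherever nothing else is named. Start with the level of the geometry: the step has a barrier of 18.6 kcal/mol at B3LYP-D3(BJ)/def2-SVP in the gas phase, in electronic energy, above the separated molecules. Now the single points, one level after another. The first of them gives a barrier of 26.5 kcal/mol at B3LYP/6-31G(d)//B3LYP-D3(BJ)/def2-SVP in the gas phase, in electronic energy, above the separated molecules. Next comes a barrier of 23.0 kcal/mol at M06-2X/6-311+G(d,p)//B3LYP-D3(BJ)/def2-SVP in the gas phase, in electronic energy, above the separated molecules. The third single point yields a barrier of 24.5 kcal/mol at ωB97M-V/def2-TZVP//B3LYP-D3(BJ)/def2-SVP in the gas phase, in electronic energy, above the separated molecules. The remaining level brings a barrier of 22.0 kcal/mol at ωB97X-D/def2-SVP//B3LYP-D3(BJ)/def2-SVP in the gas phase, in electronic energy, above the separated molecules.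

What energy separates the product from the reactants? The step carries a -28.5 kcal/mol reaction energy at B3LYP-D3(BJ)/def2-SVP in the gas phase, in electronic energy, between the separate, relaxed molecules of the two sides. The first single point brings a -21.7 kcal/mol reaction energy at B3LYP/6-31G(d)//B3LYP-D3(BJ)/def2-SVP in the gas phase, in electronic energy, between the separate, relaxed molecules of the two sides. Next stands a -30.1 kcal/mol reaction energy at M06-2X/6-311+G(d,p)//B3LYP-D3(BJ)/def2-SVP in the gas phase, in electronic energy, between the separate, relaxed molecules of the two sides. The third gives a -28.8 kcal/mol reaction energy at ωB97M-V/def2-TZVP//B3LYP-D3(BJ)/def2-SVP in the gas phase, in electronic energy, between the separate, relaxed molecules of the two sides. The remaining level yields a -34.1 kcal/mol reaction energy at ωB97X-D/def2-SVP//B3LYP-D3(BJ)/def2-SVP in the gas phase, in electronic energy, between the separate, relaxed molecules of the two sides.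

Now return to the barriers and take the differences, level by level, in the same order. For the first single point, with B3LYP-D3(BJ)/def2-SVP as the reference, B3LYP/6-31G(d)//B3LYP-D3(BJ)/def2-SVP gives a barrier, counted from the separated molecules, that is 7.9 kcal/mol higher, in electronic energy in the gas phase. For the next, with B3LYP-D3(BJ)/def2-SVP as the reference, M06-2X/6-311+G(d,p)//B3LYP-D3(BJ)/def2-SVP gives a barrier, counted from the separated molecules, that is 4.4 kcal/mol higher, in electronic energy in the gas phase. For the third, with B3LYP-D3(BJ)/def2-SVP as the reference, ωB97M-V/def2-TZVP//B3LYP-D3(BJ)/def2-SVP gives a barrier, counted from the separated molecules, that is 5.9 kcal/mol higher, in electronic energy in the gas phase. And for the remaining level, with B3LYP-D3(BJ)/def2-SVP as the reference, ωB97X-D/def2-SVP//B3LYP-D3(BJ)/def2-SVP gives a barrier, counted from the separated molecules, that is 3.4 kcal/mol higher, in electronic energy in the gas phase.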